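`CC(C)(C)[C:11]1=[CH:1][C@:10]2(C)[N:8]=[N:2][C@H:6]1[N:5]=[N:4]2>>CC(C)(C)[c:11]1[cH:6][n:2][n:8][c:10](C)[cH:1]1.[N:5]#[N:4]`

`COB(OC)[C:11]1=[CH:1][C@@:10]2(C)[N:8]=[N:2][C@@H:6]1[N:5]=[N:4]2>>COB(OC)[c:11]1[cH:6][n:2][n:8][c:10](C)[cH:1]1.[N:5]#[N:4]`

As drawn, from left to right, either reaction is a retro-Diels-Alder loss of dinitrogen from the bicyclic adduct of an azine and an alkyne.

The tert-butyl member and the dimethoxyboryl member share one bicyclic core. Bridgehead carbons C10 and C6 are linked by three two-atom bridges: C1 and C11 with a carbon-carbon double bond between them, N8 and N2 with a nitrogen-nitrogen double bond, N4 and N5 with another. C10 carries a methyl group in both members; C6 and C1 carry a hydrogen each. Two bonds break, C10-N4 and N5-C6, and as drawn no bond forms between atoms that were apart. N4 and N5 leave as dinitrogen. The two remaining bridges and both bridgeheads stay behind as one ring. The products are dinitrogen and a substituted pyridazine, a six-membered ring with two neighbouring nitrogens. The one change is the group on C11: a tert-butyl group in one member, and in the other a dimethoxyboryl group, with boron bonded to C11 and two methoxy groups on boron. C11 stands in neither breaking bond. It is bonded directly to C6, the bridgehead where N5-C6 breaks, and it reaches C10 through C1.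

Gaps of 1.0 kcal/mol or less are left uncalled; electronic energy and the gas phase apply to every barrier here; both levels use one set of geometries, optimised at B3LYP-D3(BJ)/def2-SVP; both members' barriers are counted from the reactant at its lowest located minimum.

At B3LYP/def2-SVP the calculation gives 1.3 kcal/mol for the tert-butyl member and 2.5 kcal/mol for the dimethoxyboryl member; the gap is 1.2 kcal/mol, and the lower barrier is the tert-butyl member's.

The barriers at B3LYP-D3(BJ)/def2-SVP are 1.4 kcal/mol for the tert-butyl member and 2.5 kcal/mol for the dimethoxyboryl member; the gap is 1.1 kcal/mol, and the lower barrier is the tert-butyl member's.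

With the change of level the tert-butyl member's barrier moves by +0.1 kcal/mol and the dimethoxyboryl member's by 0.0 kcal/mol; the gap, the dimethoxyboryl member's barrier less the tert-butyl member's, goes from +1.2 kcal/mol to +1.1 kcal/mol: a move of 0.1 kcal/mol.

Across 53 counted pairs of 42 reactions in this class, a single barrier moves by a median of 0.1 kcal/mol, the gap of a pair by a median of 0.1 kcal/mol, signs left aside; eight of ten gaps stay within 0.1 kcal/mol; of the 13 pairs with a called gap at B3LYP/def2-SVP the order is the same at B3LYP-D3(BJ)/def2-SVP for 8, the other way round for none and too close to call for 5; the class's count takes in this pair too.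

Where a further pair of the class comes in, the gap at B3LYP-D3(BJ)/def2-SVP is usually found within 0.1 kcal/mol of the gap at B3LYP/def2-SVP; a barrier by itself moves by 0.1 kcal/mol in the median, no further than a gap (0.1 kcal/mol); none of these numbers says how accurate either level is.

This pair's own move of the gap, 0.1 kcal/mol, lies within the 0.1 kcal/mol that covers eight cases of ten; and the order stands: the lower barrier is the tert-butyl member's at B3LYP/def2-SVP and at B3LYP-D3(BJ)/def2-SVP.

How often such an estimate holds was counted on some computed cases of the class; for further cases it may hold less often.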